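Bonds to make and break in `Clc1ccc(C/[CH:1]=[O+:6]/[BH3-:7])cc1>>Clc1ccc(C[CH2:1][O:6][BH2:7])cc1`: H7-C1 forms, B7-H7 breaks. As drawn, from left to right, this step is a hydride shift from boron to carbon in the Lewis adduct of a borane and a carbonyl compound. The reactant is a single molecule, the adduct itself, and it carries two formal charges: plus on O6, minus on B7. B7 holds three hydrogens, H7 among them, and its fourth bond goes to O6. O6 is doubly bonded to C1. C1 bears one hydrogen and a methylene group, and that methylene joins a benzene ring with a chlorine para to it. In the same step C1-O6 drops to a single bond. The product is neutral, with both formal charges gone. C1 now carries two hydrogens, the former H7 one of them, and with the methylene it makes a two-carbon chain from the ring to O6. O6 has two single bonds, one to C1 and one to B7. B7 has two hydrogens and three bonds in all. The zero of every barrier is the reactant at its lowest located minimum; the geometries are those optimised in the gas phase, and a solvent model enters by single-point energies on them; all barriers rest on electronic energies from B3LYP-D3(BJ)/def2-SVP. For this step the calculation gives a barrier of 15.5 kcal/mol in the gas phase and of 17.1 kcal/mol in a conductor-like polarizable continuum model of toluene; that makes a shift of +1.6 kcal/mol. Across the 257 steps counted in this class, the same change of medium shifts the barrier by +1.5 kcal/mol in the median, and by +1.1 kcal/mol to +1.9 kcal/mol in eight of ten; this step, itself counted, lies within that span. Should a further step of the class come up, the barrier in the conductor-like model of toluene is estimated as the one in the gas phase plus 1.5 kcal/mol; the margin that goes with the estimate is 0.4 kcal/mol, the farthest that the span runs from its median; what the margin covers is the shift's spread among the counted steps, not a model's error. On the present step 15.5 kcal/mol plus 1.5 kcal/mol comes out at 17.0 kcal/mol, beside 17.1 kcal/mol computed in the conductor-like model of toluene; the two lie 0.1 kcal/mol apart, inside the margin; the barrier in the gas phase, left as it is, lies 1.6 kcal/mol from the value computed in the conductor-like model of toluene.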